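Take the tert-butyl member as drawn: `CC(C)(C)/[CH:9]=[CH:5]/[CH:2]=[CH2:6].FC(F)[CH:4]=[O:8]>>CC(C)(C)[C@H:9]1[CH:5]=[CH:2][CH2:6][O:8][C@H:4]1C(F)F`. The diene `[CH2:6]=[CH:2]/[CH:5]=[CH:9]/C(C)(C)C` carries its tert-butyl group on C9, at one end of the four-carbon chain. The aldehyde `[O:8]=[CH:4]C(F)F` carries a difluoromethyl group on C4, the carbonyl carbon. Two bonds form, C9-C4 and C6-O8, and a ring of six atoms closes. C4-O8 drops to a single bond, C9-C5 and C2-C6 drop to single bonds, and C5-C2 rises to a double bond. Now set beside it the hydrogen member, which starts from `[CH2:9]=[CH:5][CH:2]=[CH2:6]` and the same aldehyde. Where does the change sit, then? On C9, an atom that gains a bond, and the group on C4 stands at the other end of that new bond.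

From these structures, what would you expect? The forecaster reasoned that the two groups would pass close to each other as C9 approaches C4, and that this should raise the energy of the transition state. Against this, the forecaster expected an alkyl group to make the diene a somewhat better donor toward the carbonyl carbon. The forecaster judged that the first effect would outweigh the second. It concluded that the hydrogen member would have the lower barrier, and it guessed how wide the gap would be.

Unless the sentence names something else, read every energy as electronic energy at ωB97M-V/def2-TZVP on geometries from B3LYP-D3(BJ)/def2-SVP in the gas phase and every barrier as measured from the separated molecules. The blind forecast that the hydrogen member would have the lower barrier holds: the barrier in electronic energy above the separated molecules at ωB97M-V/def2-TZVP//B3LYP-D3(BJ)/def2-SVP in the gas phase for the hydrogen member, 19.5 kcal/mol, is lower than that for the tert-butyl member, 22.6 kcal/mol. On the size of the gap, the blind forecast of 2.5 kcal/mol for the gap by which the hydrogen member would lie below the other, both barriers taken in electronic energy above the separated molecules at ωB97M-V/def2-TZVP//B3LYP-D3(BJ)/def2-SVP in the gas phase, came out 0.6 kcal/mol too small, which counts as a hit. Read from one member to the other, the barrier in electronic energy above the separated molecules at ωB97M-V/def2-TZVP//B3LYP-D3(BJ)/def2-SVP in the gas phase of the tert-butyl member lies 3.1 kcal/mol above that of the hydrogen member.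

Now look inside the two transition states. By bond order is meant the Wiberg bond order in the IAO basis, at B3LYP-D3(BJ)/def2-SVP. Where should you start? At the bond on the atom that carries the change, C9-C4, and at the mean of the two forming bonds. The two members are about the same in the mean share of their change in bond order that the two forming bonds have made and the share of its change in bond order that C9-C4 has made, all at the transition state.

What about the bond at the far end of the diene, C6-O8? The share of its change in bond order that C6-O8 has made at the transition state of the hydrogen member, 32%, is smaller than that at the transition state of the tert-butyl member, 38%. How evenly do the two new bonds change in each member? The synchronicity at the transition state of the tert-butyl member, 0.90, is larger than that at the transition state of the hydrogen member, 0.82.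

And where does the step end? The reaction energy in electronic energy between the separate, relaxed molecules of the two sides at ωB97M-V/def2-TZVP//B3LYP-D3(BJ)/def2-SVP in the gas phase for the hydrogen member, -33.9 kcal/mol, is lower than that for the tert-butyl member, -28.0 kcal/mol.

Finally, how far does the gap between the members hang on the method? The barrier in electronic energy above the separated molecules at B3LYP-D3(BJ)/def2-SVP in the gas phase for the hydrogen member, 13.8 kcal/mol, and that for the tert-butyl member, 14.5 kcal/mol, are about the same.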